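Look at the labelled reaction, `COc1cccc([C:5]2=[C:7](C)[CH2:4]S[CH2:3]2)c1>>COc1cccc(-[c:5]2[c:7](C)[cH:4]s[cH:3]2)c1.[H][H]`, and read off the bonds: H4-H3 forms, H4-C4 breaks and C3-H3 breaks. Where do those two hydrogens sit? H4 sits on C4 and H3 on C3, and C4 and C3 are the two ring carbons joined to sulfur. What about the rest of the ring? C5 carries the benzene ring with its methoxy group, and C7 carries the methyl group; both substituents stay in place. In the drawn product, C4-C7 and C5-C3 rise to double bonds, and C7-C5 drops to a single bond. What kind of step is this?

The step drawn here, read from left to right, is a loss of dihydrogen from a five-membered ring (a 1,4-elimination across the ring).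

Now you have some questions to keep open. How high is the saddle point of this step? From which point do you count? How far does the number move when you change the level of theory, or put a continuum around the molecule?

Before any energy, you need the convention. Unless something else is named, an energy here is an electronic energy at ωB97M-V/def2-TZVP on geometries from B3LYP-D3(BJ)/def2-SVP in the gas phase and a barrier is counted from the reactant at its lowest located minimum. For this step, the calculation gives a 62.9 kcal/mol barrier above the reactant at its lowest located minimum, in electronic energy at ωB97M-V/def2-TZVP//B3LYP-D3(BJ)/def2-SVP in the gas phase.

Where else can you begin the count? You can begin at the minimum that the path itself reaches on the reactant side. From there, you get a 62.8 kcal/mol barrier above the minimum at the reactant end of the path, in electronic energy at ωB97M-V/def2-TZVP//B3LYP-D3(BJ)/def2-SVP in the gas phase.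

Next, keep the geometries and change the level. What does each one give? On the geometries optimised at B3LYP-D3(BJ)/def2-SVP, the saddle point's and those of the minima on both sides, the barrier in electronic energy above the reactant at its lowest located minimum in the gas phase comes to 59.6 kcal/mol at B3LYP-D3(BJ)/def2-SVP, 67.0 kcal/mol at M06-2X/6-31G(d), 59.5 kcal/mol at PBE0-D3(BJ)/def2-SVP, 66.0 kcal/mol at ωB97X-D/6-311+G(d,p) and 62.9 kcal/mol at ωB97M-V/def2-TZVP.

Now set each level against the one that produced the geometries, taking them in turn. For the first, in electronic energy in the gas phase, the change from B3LYP-D3(BJ)/def2-SVP to M06-2X/6-31G(d)//B3LYP-D3(BJ)/def2-SVP raises the barrier, counted from the reactant at its lowest located minimum, by 7.4 kcal/mol. For the second, in electronic energy in the gas phase, the change from B3LYP-D3(BJ)/def2-SVP to PBE0-D3(BJ)/def2-SVP//B3LYP-D3(BJ)/def2-SVP moves the barrier, counted from the reactant at its lowest located minimum, by 0.1 kcal/mol: the two values count as about the same. For the third, in electronic energy in the gas phase, the change from B3LYP-D3(BJ)/def2-SVP to ωB97X-D/6-311+G(d,p)//B3LYP-D3(BJ)/def2-SVP raises the barrier, counted from the reactant at its lowest located minimum, by 6.4 kcal/mol.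

And the surrounding medium? You have four continuum calculations to go through. Start here: the barrier, counted from the reactant at its lowest located minimum, moves by 0.3 kcal/mol on the way from the gas phase into a conductor-like polarizable continuum model of acetonitrile, at B3LYP-D3(BJ)/def2-SVP, in electronic energy: the two values count as about the same. Take the second: the barrier, counted from the reactant at its lowest located minimum, moves by 0.6 kcal/mol on the way from the gas phase into the SMD (solvation model based on density) continuum model of acetonitrile, at B3LYP-D3(BJ)/def2-SVP, in electronic energy: the two values count as about the same. On to the third: the barrier, counted from the reactant at its lowest located minimum, moves by 0.2 kcal/mol on the way from the gas phase into a conductor-like polarizable continuum model of toluene, at B3LYP-D3(BJ)/def2-SVP, in electronic energy: the two values count as about the same. Finish with the fourth: the barrier, counted from the reactant at its lowest located minimum, moves by 0.7 kcal/mol on the way from the gas phase into the SMD (solvation model based on density) continuum model of toluene, at B3LYP-D3(BJ)/def2-SVP, in electronic energy: the two values count as about the same.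

So where does the step lead?

The path shows a reaction energy that comes to 15.0 kcal/mol between the minima at the two ends of the path, in electronic energy at B3LYP-D3(BJ)/def2-SVP in the gas phase.

The path shows a reaction energy that comes to 15.3 kcal/mol between the minima at the two ends of the path, in electronic energy at ωB97M-V/def2-TZVP//B3LYP-D3(BJ)/def2-SVP in the gas phase.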